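A forecaster working from the drawing alone has the structures of the reactants and the product, the bonds that change, the level and the medium. What stays hidden is every number of the calculation: no energy, no length and no bond order reach it. The drawing is the whole of the evidence at this stage, and it deserves to be read first.

The reaction as drawn is `CCC(=O)[N-:8][N+:6](C)=[CH2:9].NC(=O)[CH:7]=[CH2:2]>>CCC(=O)[N:8]1[N:6](C)[CH2:9][C@@H:7](C(N)=O)[CH2:2]1`. As drawn, from left to right, this step is a 1,3-dipolar cycloaddition of an azomethine imine to an alkene. Partner A is `[CH2:9]=[N+:6](C)[N-:8]C(=O)CC`, which bears N6, N8 and C9, and partner B is `[CH2:2]=[CH:7]C(N)=O`, which bears C2 and C7.

In partner A, N8 carries the acyl group and a formal negative charge, while N6 carries the methyl group and a formal positive charge and is double-bonded to the methylene carbon C9. In partner B, C7 carries the carbamoyl group and is double-bonded to the terminal carbon C2. Two bonds form, C9-C7 and N8-C2, and the double bonds C9-N6 and C7-C2 each drop to a single bond. The product as drawn holds a five-membered ring.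

From these structures the forecaster reasoned toward the transition state. The forecaster judged N8 to be the nucleophilic end of the dipole. It thought C9 to be the electrophilic iminium carbon. The forecaster argued that the amide group would make C2 electron-poor. It reasoned that N8 and C2 would pair in the dominant orbital interaction. The forecaster expected N8-C2 to be the more developed bond at the transition state, and expected C9-C7 to stand considerably longer. The forecaster reasoned that a charge-separated dipole would gain a great deal from forming two sigma bonds and neutralising charge. It reasoned that the addition should be fast. The transition state should then lie early, on the reactant side. Figures for the barrier and for both lengths were guessed in the same pass.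

The calculation locates a saddle point of the exo shape, with the carbonyl group of partner B turned s-trans to the reacting C7-C2 double bond. This structure has a single imaginary frequency of 309i cm-1. Its geometry carries C9-C7 measuring 2.32 Å at the transition state. The forecast of 2.40 Å for C9-C7 turned out 0.08 Å too long, which counts as a hit. The second forming bond appears with N8-C2 measuring 2.17 Å. The forecast of 2.08 Å for N8-C2 turned out 0.09 Å too short, which counts as a hit. For comparison, the path ends with C9-C7 measuring 1.53 Å at the product end of the path and N8-C2 measuring 1.46 Å.

How far have the bonds come at the saddle point? For the answer, the charges are IAO charges and the bond orders are of Wiberg's kind, in the IAO basis, at B3LYP-D3(BJ)/def2-SVP. The optimised structure shows a C9-C7 bond order of 0.30 at the transition state and an N8-C2 bond order of 0.33. The two bonds drawn double in the reactants appear with a C9-N6 bond order of 1.44 and a C7-C2 bond order of 1.53. C9-C7 has covered 30% of the way to its product bond order, and N8-C2 has covered 34% of the way to its product bond order. On average the two forming bonds stand at 32% of their change in bond order. The blind forecast that the transition state would be early holds: this is an early transition state.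

The course of the path can be stated next. Along the path the bonds change in one stage, and along the path N8-C2 and C9-C7 change together. At the transition state, N8-C2 and C9-C7 are about equally far along, with a synchronicity of 0.94 at the transition state. Of the stretching of the two forming bonds in the imaginary mode, C9-C7 makes up 67%.

How much charge has passed between the partners at this point? Partner A has given up 0.08 e of charge at the transition state, and partner B has taken up 0.08 e of charge at the transition state. For the orbitals of the two partners, the gap from the HOMO of partner B to the LUMO of partner A at B3LYP-D3(BJ)/def2-SVP, 5.2 eV, is larger than the gap from the HOMO of partner A to the LUMO of partner B at B3LYP-D3(BJ)/def2-SVP, 4.9 eV.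

The energies remain. As a convention for them, unless something else is named, barriers are counted from the separated molecules and given in electronic energy, in the gas phase, at ωB97M-V/def2-TZVP//B3LYP-D3(BJ)/def2-SVP. The electronic distortion energy of partner A at B3LYP-D3(BJ)/def2-SVP in the gas phase, 13.8 kcal/mol, is larger than that of partner B, 7.3 kcal/mol. Set beside these costs stands an electronic interaction energy of -17.6 kcal/mol between the two distorted partners at the transition state at B3LYP-D3(BJ)/def2-SVP in the gas phase. Over the whole step the calculation arrives at a reaction energy of -49.7 kcal/mol at ωB97M-V/def2-TZVP//B3LYP-D3(BJ)/def2-SVP in the gas phase, in electronic energy, between the separate, relaxed molecules of the two sides.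

How high is the barrier itself? With the saddle point and the minima on both sides kept as optimised at B3LYP-D3(BJ)/def2-SVP, the barrier in electronic energy above the separated molecules in the gas phase comes to 3.6 kcal/mol at B3LYP-D3(BJ)/def2-SVP, 2.5 kcal/mol at PBE0-D3(BJ)/def2-SVP, 5.1 kcal/mol at PBE0-D3(BJ)/def2-TZVP, 8.9 kcal/mol at ωB97X-D/def2-TZVP and 8.4 kcal/mol at ωB97M-V/def2-TZVP. The blind forecast of 12.0 kcal/mol for the barrier in electronic energy above the separated molecules at ωB97M-V/def2-TZVP//B3LYP-D3(BJ)/def2-SVP in the gas phase turned out 3.6 kcal/mol too high.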